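Student: Which bonds change in this step, and what do I carry over to a further step of its class?

Tutor: Read the groups at the reacting atoms off the drawing: `[BH3-:1][NH3+:8].C[Si](C)(C)C[N:3]=[CH2:4]>>[BH2:1][NH2:8].C[Si](C)(C)C[NH:3][CH3:4]`. As drawn, from left to right, this step is a transfer of two hydrogens from an amine borane to an imine. In the amine borane `[BH3-:1][NH3+:8]`, B1 carries three hydrogens, H1 among them, and a formal negative charge; N8 carries three hydrogens, H8 among them, and a formal positive charge. In the imine `[CH2:4]=[N:3]C[Si](C)(C)C`, C4 is a methylene end, double-bonded to N3, and N3 bears a methylene group that links it to a trimethylsilyl group. On the product side stand `[BH2:1][NH2:8]`, where B1 and N8 each have two hydrogens and no formal charge, and the amine `[CH3:4][NH:3]C[Si](C)(C)C`, where C4 is a methyl carbon and N3 carries the former H8. H8 passes from N8 to N3: H8-N3 forms and H8-N8 breaks. H1 passes from B1 to C4: H1-C4 forms and B1-H1 breaks. C4-N3 drops to a single bond.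

The comparison is of electronic energies in the gas phase; the geometries come from B3LYP-D3(BJ)/def2-SVP and stay the same at both levels; reaction energies are differences between the separate, relaxed molecules of the two sides. For this step the calculation gives a reaction energy of -28.9 kcal/mol at B3LYP-D3(BJ)/def2-SVP and of -28.4 kcal/mol at B3LYP-D3(BJ)/def2-TZVP: the reaction energy shifts by +0.5 kcal/mol. Over 127 counted steps of this class, the shift has a median of +1.1 kcal/mol, eight of ten from +0.5 kcal/mol to +1.8 kcal/mol; among those counted, this step lies at the lower end of that span. For a further step in this class, add 1.1 kcal/mol to its reaction energy at B3LYP-D3(BJ)/def2-SVP to estimate the one at B3LYP-D3(BJ)/def2-TZVP, with a margin of 0.7 kcal/mol (how far that span reaches from its median); what the margin covers is the shift's spread among the counted steps, not the error of either level. Worked on this step, -28.9 kcal/mol plus 1.1 kcal/mol makes -27.8 kcal/mol, where B3LYP-D3(BJ)/def2-TZVP gives -28.4 kcal/mol; the two values lie 0.6 kcal/mol apart, inside the margin.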